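At the reactant end of the path, before any bond has started to change, there is a single molecule with a single five-membered ring. The step as drawn, with its reacting atoms labelled, is `CCO[C:9]1=[CH:4][N:5](C)[C:6](=[O:7])[C:3]1=O>>CCO[C:9](/[CH:4]=[N:5]/C)=[C:3]=O.[C-:6]#[O+:7]`. The step drawn here, read from left to right, is a loss of carbon monoxide from a pyrrole-2,3-dione to an imidoylketene.

Going round the ring of the reactant, `CCO[C:9]1=[CH:4][N:5](C)[C:6](=[O:7])[C:3]1=O`, C9 is joined by a double bond to C4, C4 by a single bond to N5, N5 to the carbonyl carbon C6, C6 to the neighbouring carbonyl carbon C3, and C3 back to C9. The groups on these atoms are few. C9 bears the ethoxy group, C4 bears one hydrogen, and N5 bears a methyl group. C6 carries O7 as its carbonyl oxygen, and C3 carries a carbonyl oxygen of its own that has no label. The two carbonyl groups therefore stand on adjacent ring atoms, with the ethoxy-bearing C9 next to C3 and the methyl-bearing N5 next to C6.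

Two bonds break in this step: N5-C6 and C6-C3. These are the two ring bonds of C6, and once they are gone, C6 and O7 leave as `[C-:6]#[O+:7]`. C6-O7 is drawn double in the reactant and triple in that small product. No new connection between two atoms is made anywhere in the step, and the ring opens to a chain, `CCO[C:9](/[CH:4]=[N:5]/C)=[C:3]=O`. Within that chain, C3-C9 rises to a double bond, and C3, still holding its oxygen, is now the ketene carbon. C9-C4 drops to a single bond. N5-C4 rises to a double bond, which is the imine of the product. Each of the four chain atoms keeps the group it had in the ring: the methyl group on N5, the hydrogen on C4, the ethoxy group on C9 and the oxygen on C3. C9 is thus joined in the product to both the ketene carbon C3 and the imine carbon C4.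

How far a bond has come means the share that it has made of its change in Wiberg bond order between the path's two ends; energies are electronic, at B3LYP-D3(BJ)/def2-SVP, in the gas phase, counted from the minimum at the reactant end of the path. This step's barrier is 48.2 kcal/mol and its reaction energy +41.6 kcal/mol. The saddle point has N5-C6 at 2.19 Å (bond order 0.25) and C6-C3 at 2.24 Å (bond order 0.25). At the saddle point the two breaking bonds have come 76% of their way on the mean; its class, 227 steps computed alike, has a median of 74%, with eight of ten from 71% to 77%: this step lies at the upper edge of that span, within a point of its end. Cut in two at their median reaction energy, +38.0 kcal/mol, these steps part so: the less uphill half has its saddle points at a median of 73%, the other half at 76%: in this class the bonds have come less far at the saddle points of the less uphill steps; this step is of the more uphill half. Beside two other classes computed alike, from the most downhill on, each with its median reaction energy and the median of how far the bonds have come at its saddle points: a diimide reduction of an alkyne, 76 steps: -89.2 kcal/mol, 16%; a hetero-Diels-Alder reaction of a heterodiene with an alkene, 153 steps: -28.7 kcal/mol, 36%; this step's class, 227 steps: +38.0 kcal/mol, 74%. A next step of this step's class has 3 points to allow for around the class's median: eight of ten or more of its steps keep within that; less far the less uphill that next step is. With the geometries unchanged, a better level, ωB97M-V/def2-TZVP, gives this step a reaction energy of +32.5 kcal/mol. At ωB97M-V/def2-TZVP the median reaction energy for this step's class would be about +29 kcal/mol in place of +38.0 kcal/mol.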